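I look at `C[C:2](=O)[N:6](C)[NH:1][OH:5]` and ask what a forecaster would think on first sight. The forecaster saw a cyclic fragmentation. The hydroxyl hydrogen H5 has to leave O5 and land on the carbonyl carbon C2. The amide bond N6-C2 breaks in the same step. Out come `CC=O` and `C/N=[NH+]/[O-]`.

I count the ring: C2, N6, N1, O5, H5. Five atoms. The forecaster reasoned that so small a ring would give the hydrogen a poor angle of approach to C2. It reasoned that the hydrogen would have to travel much like a hydride toward a carbon poorly set up to accept it. A costly climb was therefore expected. The forecaster thought that the two methyl groups would do nothing for the developing charges. It argued that the conjugation of N6 with the carbonyl group would have to be given up as the amide bond goes. It also argued that the formal charges drawn on N1 and O5 in the product would make that side costly. The forecaster concluded that the transition state should look like the products. It pictured the hydrogen somewhat past the midpoint, with the new bond to carbon expected to be fairly short and the bond to oxygen expected to be clearly stretched.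

Now I go through the calculation, item by item. I start with geometry. I follow the hydrogen. In the optimised starting structure I find O5-H5 measuring 0.98 Å at the reactant end of the path. At the saddle point the same bond appears as O5-H5 measuring 1.14 Å at the transition state. On that distance, the forecast of 1.22 Å for O5-H5 was 0.08 Å too long, which counts as a hit.

Next, the other side of the hydrogen. The saddle point has C2-H5 measuring 1.51 Å, and the finished aldehyde has C2-H5 measuring 1.12 Å at the product end of the path. The blind forecast of 1.38 Å for C2-H5 at the transition state was 0.13 Å too short, which counts as a hit.

Then the amide bond. It starts as N6-C2 measuring 1.38 Å at the reactant end of the path, and I find N6-C2 measuring 2.19 Å at the transition state.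

Lengths are one measure. I want bond orders too. A convention is needed: the bond orders are of Wiberg's kind, in the IAO basis and the charges are IAO charges, at B3LYP-D3(BJ)/def2-SVP. For the amide bond, N6-C2 has made 72% of its change in bond order at the transition state. For the two bonds to hydrogen, C2-H5 has made 38% of its change in bond order, and O5-H5 has made 34% of its change in bond order. So the hydrogen is still short of the midpoint, not somewhat past it as the forecaster pictured. As for the sequence, along the path N6-C2 changes before C2-H5, and along the path C2-H5 and O5-H5 change together. Over all of them, the three forming and breaking bonds have made 48% of their change in bond order on average at the transition state. Where the saddle point lies on the path: the blind forecast that the transition state would be late does not hold: the transition state is central.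

Only the energy is left. I fix the convention before I quote anything: the level is ωB97M-V/def2-TZVP//B3LYP-D3(BJ)/def2-SVP in the gas phase and the energies are given in electronic energy, unless something else is named; a barrier is counted from the minimum at the reactant end of the path. The far end of the path comes with a reaction energy of 30.7 kcal/mol in electronic energy between the minima at the two ends of the path at ωB97M-V/def2-TZVP//B3LYP-D3(BJ)/def2-SVP in the gas phase. The climb itself comes out as a barrier of 75.5 kcal/mol in electronic energy above the minimum at the reactant end of the path at ωB97M-V/def2-TZVP//B3LYP-D3(BJ)/def2-SVP in the gas phase. Against that height, the blind forecast of 46.0 kcal/mol for the barrier in electronic energy above the minimum at the reactant end of the path at ωB97M-V/def2-TZVP//B3LYP-D3(BJ)/def2-SVP in the gas phase was 29.5 kcal/mol too low.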